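On seeing `[CH2:9]=[CH:4][CH2:8][S:5][CH:7]=[CH2:6]` and `[CH2:9]([CH:4]=[CH2:8])[CH2:6][CH:7]=[S:5]`, the forecaster pictured a pericyclic shift within a ring of six atoms. The drawn structures give the bookkeeping. C9, C4 and C8 make up an allyl unit, C6 and C7 a vinyl unit, and S5 joins the two. C6-C9 forms, and S5-C8 breaks. C7-S5 rises to a double bond, and C8-C4 rises to a double bond. C6-C7 drops to a single bond, and C4-C9 drops to a single bond. The arrangement of the six reacting atoms at the transition state is a boat.

The forecaster reasoned that no charged species and no radical would take part. It reasoned that the barrier would be set by the cost of bringing the two carbon ends near each other and by the balance of bonding given up and won at the saddle point. The forecaster expected the boat to cost more than a chair would. The forecaster thought that the thiocarbonyl bond of the product would be a weak one, so that the energy released should be slight. From that the forecaster inferred that the transition state should lie near the middle of the path. The forecaster expected the forming carbon-carbon bond to be still long and to lie in the usual range for forming bonds of this kind. The forecaster argued that a carbon-sulfur bond would be long from the start, so that its stretched form at the saddle point should be longer still. The intrinsic cost of the shift and the penalty of the boat should then combine into the guessed barrier.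

Geometry comes next. The calculation starts from S5-C8 measuring 1.83 Å at the reactant end of the path and gives C6-C9 at 2.20 Å and S5-C8 at 2.46 Å at the transition state. How far each bond has changed needs a definition: by bond order is meant the Wiberg bond order in the IAO basis, by charge the IAO charge, at B3LYP-D3(BJ)/def2-SVP. On that scale the calculation finds a C6-C9 bond order of 0.39 at the transition state and an S5-C8 bond order of 0.38. Expressed as progress, on average the two forming and breaking bonds stand at 51% of their change in bond order. As for the course of the reaction, the path has a single stage.

The energies need a convention: the level is ωB97M-V/def2-TZVP//B3LYP-D3(BJ)/def2-SVP in the gas phase and the energies are given in electronic energy, unless something else is named; a barrier is counted from the reactant at its lowest located minimum. The calculation gives a barrier of 33.3 kcal/mol in electronic energy above the reactant at its lowest located minimum at ωB97M-V/def2-TZVP//B3LYP-D3(BJ)/def2-SVP in the gas phase. For the two sides of the reaction it gives a reaction energy of -1.6 kcal/mol in electronic energy between the separate, relaxed molecules of the two sides at ωB97M-V/def2-TZVP//B3LYP-D3(BJ)/def2-SVP in the gas phase.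

The guesses can now be taken one by one. On the height of the saddle point, the blind forecast of 36.0 kcal/mol for the barrier in electronic energy above the reactant at its lowest located minimum at ωB97M-V/def2-TZVP//B3LYP-D3(BJ)/def2-SVP in the gas phase came out 2.7 kcal/mol too high. On its place along the path, the blind forecast that the transition state would be central holds: this is a central transition state. For the carbon-carbon distance, the blind forecast of 2.25 Å for C6-C9 at the transition state came out 0.05 Å too long, which counts as a hit. For the carbon-sulfur distance, the forecast of 2.35 Å for S5-C8 came out 0.11 Å too short, which counts as a hit.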